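`COC(=O)O[C:3]1=[C:7](C(=O)OC)[C@H:4]2O[C@@H:5]1[CH:8]=[CH:9]2`

A methoxycarbonyloxy group sits on C3 and a methyl ester group on C7 in the reaction `COC(=O)O[C:3]1=[C:7](C(=O)OC)[C@H:4]2O[C@@H:5]1[CH:8]=[CH:9]2>>COC(=O)O[c:3]1[c:7](C(=O)OC)[cH:4]o[cH:5]1.[CH:9]#[CH:8]`. The step drawn here, read from left to right, is a retro-Diels-Alder loss of an alkyne from a 7-oxanorbornadiene to a furan. In the reactant, C3 and C7 are joined by a double bond, and each bears one substituent and no hydrogen. C4 and C5 are the two bridgehead carbons: each carries one hydrogen and is bonded to the bridging oxygen. C4 is also attached to C7 and C9, and C5 to C3 and C8. C8 and C9 are joined by another double bond, and each bears one hydrogen and no other substituent. The carbon skeleton is a six-membered ring running through C3, C7, C4, C9, C8 and C5, and the oxygen spans it between C4 and C5, giving two five-membered rings. The ester group therefore stands next to C4, and the methoxycarbonyloxy group next to C5. Two bonds break in this step, C4-C9 and C5-C8, and none forms between separate atoms. C8-C9 rises to a triple bond, and C8 and C9 leave as acetylene, each with its hydrogen. C4-C7 rises to a double bond, C3-C5 rises to a double bond, and C7-C3 drops to a single bond. The new furan ring consists of the oxygen, C4, C7, C3 and C5, with one hydrogen on C4, one on C5, the ester group on C7 and the methoxycarbonyloxy group on C3. Electronic energies in the gas phase, barriers from the reactant at its lowest located minimum; both levels on geometries from B3LYP-D3(BJ)/def2-SVP. The barrier of this step: 38.9 kcal/mol at B3LYP/def2-SVP; 38.7 kcal/mol at B3LYP-D3(BJ)/def2-SVP; the move, -0.2 kcal/mol. Of its class 153 steps are computed alike: for them that move has a median of -0.1 kcal/mol, and eight of ten lie between -0.5 kcal/mol and +0.7 kcal/mol: this step lies inside that span. The class's median move, -0.1 kcal/mol, is small: what counts on a next step of this class computed alike is the allowance: the barrier at B3LYP/def2-SVP with the median added came within 0.8 kcal/mol of the barrier at B3LYP-D3(BJ)/def2-SVP in eight of ten or more of these steps. Held against this step: the sum, 38.8 kcal/mol, lies 0.1 kcal/mol from the barrier at B3LYP-D3(BJ)/def2-SVP, 38.7 kcal/mol: inside the allowance.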